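`C/[N:9]=[N+:5](\C)[N-:2]C.O=[N+]([O-])[CH:7]=[CH2:3]`

Every nitrogen of the chain, N2, N5 and N9, carries a methyl group, the nitro group sits on C7, and C3 is a bare methylene end. The whole step is drawn as `C/[N:9]=[N+:5](\C)[N-:2]C.O=[N+]([O-])[CH:7]=[CH2:3]>>C[N:9]1[N:5](C)[N:2](C)[C@@H:7]([N+](=O)[O-])[CH2:3]1`. As drawn, from left to right, this step is a 1,3-dipolar cycloaddition of an azimine to an alkene. Partner A is `C/[N:9]=[N+:5](\C)[N-:2]C`, which bears N2, N5 and N9, and partner B is `[CH2:3]=[CH:7][N+](=O)[O-]`, which bears C3 and C7.

Two bonds form, N9-C3 and N2-C7. The double bond C3-C7 drops to a single bond, and N9-N5 drops to a single bond. The product is a five-membered ring made of N9, N5, N2, C7 and C3, with the nitro group still on C7 and all three methyl groups still in place.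

A forecaster looking only at the drawing would start from the two partners. The forecaster judged partner A to be electron-rich and partner B to be electron-poor. It reasoned that the main flow of electrons would run from partner A into the empty orbital of partner B. That orbital was thought to have its largest coefficient on C3. The forecaster concluded that N9-C3 should be further along at the transition state. N2-C7 should lag and stay long, at the carbon that bears the nitro group. It guessed a length for each of the two bonds. The forecaster reasoned that both partners would be very reactive, and it guessed the barrier from that.

Now to the calculation. The bond orders are of Wiberg's kind, in the IAO basis and the charges are IAO charges, at B3LYP-D3(BJ)/def2-SVP. The optimised transition state has lengths of 1.93 Å for N9-C3 and 2.54 Å for N2-C7 at the transition state. For the bond to the methylene end, the forecast of 2.05 Å for N9-C3 was 0.12 Å too long, which counts as a hit. The forecast of 2.45 Å for N2-C7 was 0.09 Å too short, which counts as a hit.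

How far has each new bond come? The bond order of N9-C3 at the transition state, 0.48, is larger than that of N2-C7, 0.14. The two drawn double bonds show C3-C7 with a bond order of 1.42 at the transition state and N9-N5 with a bond order of 1.24. N9-C3 stands at 43% of its change in bond order, and N2-C7 stands at 9% of its change in bond order. Along the path N9-C3 changes before N2-C7. As to the sequence of the two new bonds, the blind forecast that N9-C3 would be further along than N2-C7 at the transition state holds: at the transition state, N2-C7 is less advanced than N9-C3.

Where on the path does this point lie? The saddle point is early, and the two forming bonds have made 26% of their change in bond order on average at the transition state. The path runs in two stages through a single transition state, with no minimum between them.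

Now for the height of the step. Unless something else is named, barriers are counted from the separated molecules and given in electronic energy, in the gas phase, at ωB97M-V/def2-TZVP//B3LYP-D3(BJ)/def2-SVP. The calculation gives a barrier that comes to 8.7 kcal/mol in electronic energy above the separated molecules at ωB97M-V/def2-TZVP//B3LYP-D3(BJ)/def2-SVP in the gas phase. The blind forecast of 9.0 kcal/mol for the barrier in electronic energy above the separated molecules at ωB97M-V/def2-TZVP//B3LYP-D3(BJ)/def2-SVP in the gas phase was 0.3 kcal/mol too high, which counts as a hit.

Where does the step end? The ring product stands at a -39.2 kcal/mol reaction energy in electronic energy between the separate, relaxed molecules of the two sides at ωB97M-V/def2-TZVP//B3LYP-D3(BJ)/def2-SVP in the gas phase.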